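In `CCC/[CH:3]=[S+:1]/[O-:4]`, C3 carries a propyl group and one hydrogen and is double-bonded to S1. S1 carries O4, and the drawing puts a formal positive charge on S1 and a formal negative charge on O4. As drawn, the propyl group on C3 and O4 on S1 stand trans across the C3-S1 double bond. That makes a chain of three atoms, C3, S1 and O4, with a carbon at one end and an oxygen at the other.

In `CC(=O)[C:9]#[CH:7]`, C9 and C7 are the two carbons of a triple bond. C9 carries an acetyl group, whose carbonyl carbon is bonded straight to C9 and also bears a methyl group. C7 carries one hydrogen.

The ends of the chain meet the ends of the triple bond. The propyl-bearing carbon meets the acetyl-bearing carbon, and C3-C9 forms. The oxygen meets the hydrogen-bearing carbon, and O4-C7 forms. C3-S1 drops to a single bond, and C9-C7 drops to a double bond. Every atom of both molecules stays in the one product, and the formal charges on S1 and O4 are gone from the drawing.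

That product is `CCC[C@@H:3]1[S:1][O:4][CH:7]=[C:9]1C(C)=O`, a ring of five atoms: one sulfur, one oxygen and three carbons. Going round it, the order is C3, S1, O4, C7, C9 and back to C3. The propyl group stays on C3, which is now a ring carbon with a hydrogen, a propyl group, S1 and C9 as neighbours, and it is drawn as one mirror form. The acetyl group stays on C9, which is double-bonded to C7 in the ring. C7 still carries its hydrogen and is now bonded to O4.

As drawn, this reaction is a 1,3-dipolar cycloaddition of a sulfine (a thiocarbonyl oxide) to an alkyne; a card of that class is counted over 49 such reactions that we have computed ourselves, each with a path that joins its two ends; all of them are computed here along the path that bonds the substituted carbon of the alkyne to the carbon end of the dipole, and vary in the group trans to the oxygen on the thiocarbonyl S-oxide's hydrogen-bearing carbon and in the group on the triple bond. At ωB97M-V/def2-TZVP//B3LYP-D3(BJ)/def2-SVP in the gas phase, all energies are electronic; a barrier counts from the separated molecules. On the card the middle eight tenths of the barriers run from 14.8 kcal/mol to 23.4 kcal/mol, around a median of 16.8 kcal/mol. How far such an estimate carries, the members show: left out in turn and given the median of the others, they are missed by 2.6 kcal/mol on the mean; for 53% of them the estimate lies within two kcal/mol. The card's estimate for this reaction, made without it, comes to 16.9 kcal/mol. The calculation gives a barrier of 15.4 kcal/mol. Against the card's middle eight tenths this barrier lies inside the span. The estimate came out 1.5 kcal/mol too high, a miss smaller than the card's mean error of 2.6 kcal/mol. At the saddle point, C3-C9 measures 2.29 Å to 2.43 Å in eight of ten of the card's reactions, 2.35 Å by the card's estimate and 2.42 Å in the calculation; O4-C7 measures 1.92 Å to 2.09 Å in eight of ten of the card's reactions, 2.02 Å by the card's estimate and 1.90 Å in the calculation. As judged by how far its bonds have changed, the saddle point is early.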